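The question is which bonds change in the step `C[C:6](C)=[NH:2].C=C[CH:3]([NH2:8])[CH3:5]>>[H]/[N:8]=[CH:3]/C=C.C[C:6](C)([NH2:2])[CH3:5]`, and where its barrier stands, between two kinds of calculation on one set of geometries, beside the other steps of its class. On one side stands the imine of acetone, `C[C:6](C)=[NH:2]`: C6 carries two methyl groups and a double bond to N2, and N2 bears one hydrogen. On the other side stands an amine, `C=C[CH:3]([CH3:5])[NH2:8]`: C3 carries a vinyl group, the methyl carbon C5, one hydrogen and the amino nitrogen N8, and N8 bears two hydrogens, one of them H8. The steps of its class are taken from two public data sets and computed anew: those in which the same pattern of bonds between the same elements forms, breaks and changes in order.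

Four reacting atoms belong to the amine: C5, C3, N8 and H8. Two belong to the imine: C6 and N2. Two bonds break, both in the amine: C5-C3 and H8-N8. Two bonds form, both between the partners: C6-C5 and N2-H8. Two further bonds change in order: C3-N8 rises to a double bond, and C6-N2 drops to a single bond. At the saddle point the reacting atoms form a ring of six atoms, running from C6 through N2, H8, N8, C3 and C5 back to C6. No bond to the vinyl group on C3 or to the two methyl groups on C6 stands among the changes. The new imine is `[H]/[N:8]=[CH:3]/C=C`, with a double bond between C3 and N8, and with one hydrogen left on N8. The new amine is tert-butylamine, `C[C:6](C)([CH3:5])[NH2:2]`, in which C6 bears three methyl groups and N2 bears two hydrogens.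

Counted from the separated molecules: electronic energies, gas phase, geometries from B3LYP-D3(BJ)/def2-SVP throughout. The barrier of this step: 70.8 kcal/mol at B3LYP/def2-SVP; 62.0 kcal/mol at B3LYP-D3(BJ)/def2-SVP; the move, -8.8 kcal/mol. For that change the class's median is -7.2 kcal/mol over 88 steps computed alike; eight of ten lie between -8.4 kcal/mol and -5.7 kcal/mol; this step lies under the lower end of that span. What to allow for on a next step of this class computed alike: 1.5 kcal/mol around the barrier at B3LYP/def2-SVP with the class's median added, as in eight of ten or more of these steps. For this step the sum did not come within the allowance: 63.6 kcal/mol, 1.6 kcal/mol from its barrier at B3LYP-D3(BJ)/def2-SVP; taken as it is, the barrier at B3LYP/def2-SVP misses that at B3LYP-D3(BJ)/def2-SVP by 8.8 kcal/mol; this step is one of the 88 steps counted.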